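`Fc1cccc([N:8]=[N+:9]=[N-:3])c1.CS(=O)(=O)/[CH:1]=[CH:2]/C`

How high is the barrier when this azide meets this alkene, and how far does the number differ from one level of theory to the next?

Let us begin with the drawing. In the azide, N8 carries a phenyl ring with a fluorine in the meta position, N9 is the central nitrogen with the formal positive charge, and N3 is the end nitrogen with the formal negative charge. On the alkene, C1 bears the methylsulfonyl group and C2 bears the methyl group. The whole step reads `Fc1cccc([N:8]=[N+:9]=[N-:3])c1.CS(=O)(=O)/[CH:1]=[CH:2]/C>>CS(=O)(=O)[C@H:1]1[N:8](c2cccc(F)c2)[N:9]=[N:3][C@@H:2]1C`. As drawn, from left to right, this step is a 1,3-dipolar cycloaddition of an azide to an alkene.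

Two bonds form, N8-C1 and N3-C2. C1-C2 drops to a single bond, and so does N8-N9. The product is a five-membered ring of C1, N8, N9, N3 and C2.

The saddle point and the minima on both sides were optimised at B3LYP-D3(BJ)/def2-SVP, and every other level here is a single point on those geometries. What barrier does each level give? And how far does each one stand from the geometry's own number?

Unless something else is named, an energy here is an electronic energy at B3LYP-D3(BJ)/def2-SVP in the gas phase and a barrier is counted from the separated molecules. Our starting point in the calculation is an 11.8 kcal/mol barrier above the separated molecules, in electronic energy at B3LYP-D3(BJ)/def2-SVP in the gas phase. The first single point brings a 23.1 kcal/mol barrier above the separated molecules, in electronic energy at B3LYP/6-31G(d)//B3LYP-D3(BJ)/def2-SVP in the gas phase. Then the basis set changes, and there stands a 22.8 kcal/mol barrier above the separated molecules, in electronic energy at B3LYP/def2-SVP//B3LYP-D3(BJ)/def2-SVP in the gas phase. Now the functional changes on that same basis set, giving a 17.3 kcal/mol barrier above the separated molecules, in electronic energy at ωB97X-D/def2-SVP//B3LYP-D3(BJ)/def2-SVP in the gas phase. Last in the series comes a 20.0 kcal/mol barrier above the separated molecules, in electronic energy at ωB97M-V/def2-TZVP//B3LYP-D3(BJ)/def2-SVP in the gas phase.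

Now the two ends of the path. The geometry's own level has a -32.6 kcal/mol reaction energy between the separate, relaxed molecules of the two sides, in electronic energy at B3LYP-D3(BJ)/def2-SVP in the gas phase. The first single point brings a -21.3 kcal/mol reaction energy between the separate, relaxed molecules of the two sides, in electronic energy at B3LYP/6-31G(d)//B3LYP-D3(BJ)/def2-SVP in the gas phase. The second brings a -21.7 kcal/mol reaction energy between the separate, relaxed molecules of the two sides, in electronic energy at B3LYP/def2-SVP//B3LYP-D3(BJ)/def2-SVP in the gas phase. The third brings a -37.6 kcal/mol reaction energy between the separate, relaxed molecules of the two sides, in electronic energy at ωB97X-D/def2-SVP//B3LYP-D3(BJ)/def2-SVP in the gas phase. The fourth brings a -30.6 kcal/mol reaction energy between the separate, relaxed molecules of the two sides, in electronic energy at ωB97M-V/def2-TZVP//B3LYP-D3(BJ)/def2-SVP in the gas phase.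

Back to the barrier, then, and to the distance of each single point from the starting number, in the same order. To begin with, set against B3LYP-D3(BJ)/def2-SVP, B3LYP/6-31G(d)//B3LYP-D3(BJ)/def2-SVP raises the barrier, counted from the separated molecules, by 11.3 kcal/mol; both barriers are in electronic energy in the gas phase. Next, set against B3LYP-D3(BJ)/def2-SVP, B3LYP/def2-SVP//B3LYP-D3(BJ)/def2-SVP raises the barrier, counted from the separated molecules, by 11.0 kcal/mol; both barriers are in electronic energy in the gas phase. For the third single point, set against B3LYP-D3(BJ)/def2-SVP, ωB97X-D/def2-SVP//B3LYP-D3(BJ)/def2-SVP raises the barrier, counted from the separated molecules, by 5.5 kcal/mol; both barriers are in electronic energy in the gas phase. And for the fourth, set against B3LYP-D3(BJ)/def2-SVP, ωB97M-V/def2-TZVP//B3LYP-D3(BJ)/def2-SVP raises the barrier, counted from the separated molecules, by 8.2 kcal/mol; both barriers are in electronic energy in the gas phase.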